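`COC(=O)[CH:8]=[N+:1]=[N-:7].C1CC[C:3](=[S:9])CC1`

The ring to watch holds five atoms, C8, N1, N7, C3 and S9, and the step is drawn like this: `COC(=O)[CH:8]=[N+:1]=[N-:7].C1CC[C:3](=[S:9])CC1>>COC(=O)[C@@H:8]1[N:1]=[N:7][C:3]2(CCCCC2)[S:9]1`. The step drawn here, read from left to right, is a 1,3-dipolar cycloaddition of a diazo compound to a thiocarbonyl group. Partner A is `COC(=O)[CH:8]=[N+:1]=[N-:7]`, which bears N1, N7 and C8, and partner B is `[S:9]=[C:3]1CCCCC1`, which bears C3 and S9.

Reading the drawing: two bonds form, C8-S9 and N7-C3. C8-N1 drops to a single bond, and S9-C3 drops to a single bond too. N1-N7 is drawn double on both sides, so the drawing gives it no change. Around the reacting atoms: C8 carries one hydrogen and the ester group, and C3 belongs to a carbon ring with no other substituent. In partner A the drawing puts a formal plus on N1 and a formal minus on N7; neither mark is left in the product.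

Open questions for my later self: how long are the two new contacts at the saddle point, and which of them has come further? Where does the saddle point lie between the two ends? Which partner gives up electrons, what does bending each partner cost, and how high is the climb?

Start with the saddle point. The optimised structure has the non-reacting carbonyl group on C8 s-cis, its oxygen on the same side of its bond to C8 as the double bond C8-N1. There the calculation finds lengths of 2.43 Å for C8-S9 and 2.19 Å for N7-C3 at the transition state. For scale, the closed ring has a C8-S9 distance of 1.83 Å at the product end of the path and an N7-C3 distance of 1.47 Å.

The bond orders are of Wiberg's kind, in the IAO basis and the charges are IAO charges, at B3LYP-D3(BJ)/def2-SVP. The two new bonds show a C8-S9 bond order of 0.34 at the transition state and an N7-C3 bond order of 0.34. Beside these stand a C8-N1 bond order of 1.29, an S9-C3 bond order of 1.48 and an N1-N7 bond order of 2.26. Which new bond has come further? C8-S9 has covered 35% of the way to its product bond order, and N7-C3 has covered 34% of the way to its product bond order. C8-S9 and N7-C3 are about equally far along at the transition state. The structure has a synchronicity of 0.99 at the transition state. And its place on the path? This is an early transition state, and the path has a single stage.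

Which way does charge go? Partner A has given up 0.08 e of charge at the transition state, and partner B has taken up 0.08 e of charge at the transition state.

Energies next. The setting, unless another is named: free energy (low modes after Grimme, 1 atm), ωB97M-V/def2-TZVP//B3LYP-D3(BJ)/def2-SVP, the gas phase, with a barrier measured from the complex of the two partners. On the cost of bending, the electronic distortion energy of partner A at B3LYP-D3(BJ)/def2-SVP in the gas phase, 18.6 kcal/mol, is larger than that of partner B, 8.1 kcal/mol. Set against that cost stands an electronic interaction energy of -20.1 kcal/mol between the two distorted partners at the transition state at B3LYP-D3(BJ)/def2-SVP in the gas phase.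

How high is the climb? The calculation puts it at a 19.3 kcal/mol barrier in free energy (low modes after Grimme, 1 atm) above the complex of the two partners at ωB97M-V/def2-TZVP//B3LYP-D3(BJ)/def2-SVP in the gas phase. Where does the step end? The final figure for the step is a reaction energy of -17.8 kcal/mol in free energy (low modes after Grimme, 1 atm) between the minima at the two ends of the path at ωB97M-V/def2-TZVP//B3LYP-D3(BJ)/def2-SVP in the gas phase.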